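The groups around the reacting atoms can be read off the drawing: `c1cccc2c1cccc2C(N(C[CH:3]=[CH2:1])c1[c:2]c(ccc1N1CCN(CC1)C(=O)c1ccccc1)-c1ccccc1)=O>>c1c(cccc1)C(N1CCN(CC1)c1ccc([c:2]2c1N(C[CH:3][CH2:1]2)C(c1cccc2c1cccc2)=O)-c1ccccc1)=O`. C2 is the radical carbon of the central benzene ring. One neighbour of C2 bears a phenyl group; the other bears the amide nitrogen, which also carries a naphthoyl group and the allyl group. The next ring carbon along holds a piperazine, capped at its far nitrogen by a benzoyl group. In the allyl group, C1 is the terminal methylene carbon and C3 the internal carbon. The step is a closure of a six-membered ring by an aryl radical onto an allyl group. The drawn product holds a six-membered ring with the amide nitrogen in it, and C3 is its radical carbon. The bond C1-C2 forms, and C1-C3 turns into a single bond.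

Three questions are open. How close do C1 and C2 stand at the transition state? How does C1-C3 compare there with the two flanking structures? How high is the barrier, and where does the step finish?

The optimised transition state has C1-C2 measuring 2.30 Å in the transition state, together with C1-C3 at 1.35 Å at the saddle point. The two flanking structures have C1-C3 at 1.32 Å at the reactant end and a C1-C3 distance of 1.49 Å at the product end of the path. For the new bond, the calculation yields C1-C2 measuring 1.51 Å at the path's end.

Now the energies. The coordinates and energies were obtained with OrbMol v2, a neural network potential. For what comes next, barriers count from the minimum at the start of the path, as gas-phase electronic energy. The step has a 5.1 kcal/mol barrier. And on the product side? The computation returns a -38.5 kcal/mol reaction energy between the two end minima. The barrier comes from one initial conformer. The potential was trained to match ωB97M-V/def2-TZVPD.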